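`[c:5]1([O-:7])oc2c(c(c1/C(=C/C(C)=O)c1ccccc1)=O)cccc2.[CH3:9][Cl:8]`

The bonds we care about are O7-C9 and C9-Cl8, and here they stand on the board: `[c:5]1([O-:7])oc2c(c(c1/C(=C/C(C)=O)c1ccccc1)=O)cccc2.[CH3:9][Cl:8]>>c1(c(/C(c2ccccc2)=C/C(=O)C)[c:5]([O:7][CH3:9])oc2ccccc12)=O.[Cl-:8]`. On the left, O7 carries the formal negative charge and is bonded to C5 of the oxygen-containing ring, while C9 is the methyl carbon, bonded to Cl8. On the right, O7-C9 is a new bond, C9-Cl8 is lost, and Cl8 stands alone as an anion.

What happens here is a halide displacement at carbon by an aryloxide.

What we want from these drawings is a height. How high is the saddle point between the two sides, and what exactly do we mean when we say "the barrier"? One saddle point can carry several numbers, all of them correct. Let us fix our terms.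

For our board, the measure is gas-phase electronic energy, from the isolated molecules, save where noted. A neural network potential named OrbMol v2 produced the structures and energies. Written that way, the step faces an 18.4 kcal/mol barrier, in electronic energy, above the separated molecules. The path was traced from one initial conformer.

Does the kind of energy change that figure? We go from the bare electronic energy directly to free energy, with the low modes treated after Grimme. That treatment places each vibration between an oscillator and a free rotor, closer to the rotor the softer the vibration. The barrier measured from the isolated molecules grows by 11.9 kcal/mol once free energy (1 atm, 298 K, Grimme's treatment of low modes) is used instead of electronic energy. The same saddle point, on that footing, carries a 30.3 kcal/mol barrier, in free energy, above the separate molecules.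

Now the other question on the board: from where do we count? Two molecules offer two zeros, the partners apart or the partners bound to each other. Back in electronic energy, the saddle point carries a 27.5 kcal/mol barrier, in electronic energy, above the complex of both partners. The electronic barrier is 9.1 kcal/mol higher from the partners' complex than from the isolated molecules. Put in free energy, that count gives a 28.5 kcal/mol barrier, in free energy, above the partners' complex. The potential stands in for ωB97M-V in def2-TZVPD.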